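Which bonds change in this step, and how high is its barrier?

Start with the groups on the reacting atoms, as drawn in `C/[CH:7]=[C:8](/O)[N:1](O)[CH:4]=O>>C[C@@H:7]([CH:4]=O)/[C:8](O)=[N:1]/O`: N1 carries a hydroxyl group and a formyl group whose carbon is C4, and its third bond goes to C8. The steps of one class all share one pattern of changing bonds between the same elements; in this step a carbon-carbon bond forms, a carbon-nitrogen bond breaks, a carbon-nitrogen single bond becomes a double bond and a carbon-carbon double bond becomes a single bond; the members are steps that start from one molecule, taken from two public data sets and computed anew. Of a structure only the changing bonds, and which of them have an atom in common, decide on membership; 10 non-hydrogen atoms is the largest member's size.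

The reactant is one open-chain molecule with no ring in it. Its carbon-carbon double bond joins C8 to C7: C8 bears a hydroxyl group as well as N1, and C7 bears a methyl group and a hydrogen. The formyl carbon C4 bears a hydrogen and a doubly bonded oxygen, and it is attached to the chain through N1 alone. In this step N1-C4 breaks and C4-C7 forms, with C4 the atom common to both. N1-C8 rises to a double bond, and C8-C7 drops to a single bond. At the saddle point the reacting atoms N1, C4, C7 and C8 form a ring of four atoms. New in the product is the formyl group on C7, which now bears that group, a methyl group, a hydrogen and C8, and is a stereocentre as drawn. Also new is the double bond from C8 to N1, which now bears a hydroxyl group and C8 alone.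

B3LYP-D3(BJ)/def2-SVP for energies, geometries and harmonic frequencies alike, an ideal gas at 298.15 K and 1 atm; in this class one molecule passes through the saddle point, and barriers count from the minimum at the reactant end of the path. Zero-point energy, thermal enthalpy and entropy all change on the way up; the first two changes, and minus the temperature times the third, make the electronic barrier a free energy of activation. This step has an electronic barrier of 43.7 kcal/mol; in free energy it stands at 42.2 kcal/mol: a correction of -1.5 kcal/mol. 194 of this class's steps give a median correction of -1.7 kcal/mol; their middle four fifths span -3.4 kcal/mol to -0.6 kcal/mol; the step told here lies inside that range. An estimate for a further step of the class: its electronic barrier with 1.7 kcal/mol taken off, give or take 1.7 kcal/mol; at least four counted steps in five bear that out. On this step the rule predicts 42.0 kcal/mol, the calculation finds 42.2 kcal/mol, 0.2 kcal/mol away, inside the margin.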